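The forecaster thought at once of a shift of the acetyl group across the cyano group. In `C=[C:4]([C:9]#[N:2])[C:7](C)=O` the acyl carbon C7 sits on the alkene carbon C4, which also carries the cyano group made of C9 and N2. In `C=[C:4]=[C:9]=[N:2][C:7](C)=O` the same acetyl group sits on N2, and C9 remains joined to both of its neighbours. Read off the drawn structures, C7-C4 breaks and C7-N2 forms, and the four atoms C4, C9, N2 and C7 make up the ring of reacting atoms.

The forecaster reasoned that the nitrogen lone pair would reach for the carbonyl carbon. It reasoned that the carbonyl oxygen would assist this migration, so that the barrier should stay below that of a plainly forbidden shift of a carbon group. The forecaster judged the reactant to be a conjugated and stabilised molecule, and it thought of the product as a cumulene of high energy with nothing to compensate. The step was expected to cost energy, and the forecaster inferred that the transition state should look like the product and should therefore be late. The old bond was expected to be largely gone there, while the new bond to nitrogen should already be rather short. For the height of the barrier, the forecaster assumed the range of a four-centre acyl migration that runs against the thermodynamics.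

The geometry comes first. The optimised saddle point, characterised by a single imaginary frequency of 574i cm-1, has a C7-N2 distance of 2.03 Å at the transition state; the same contact ends as a C7-N2 distance of 1.42 Å at the product end of the path. On this length, the blind forecast of 1.78 Å for C7-N2 at the transition state was 0.25 Å too short. The departing bond starts from a C7-C4 distance of 1.52 Å at the reactant end of the path and reaches a C7-C4 distance of 2.31 Å at the transition state. The forecast of 2.02 Å for C7-C4 was 0.29 Å too short.

How far each bond has come is a question of bond orders, and here charges are IAO charges and bond orders are Wiberg bond orders in the IAO basis, at B3LYP-D3(BJ)/def2-SVP. The calculation assigns a C7-N2 bond order of 0.30 at the transition state and a C7-C4 bond order of 0.25. The two bonds of the cyano bridge show a C4-C9 bond order of 1.41 and a C9-N2 bond order of 2.24. Expressed as progress, C7-N2 stands at 28% of its change in bond order, and C7-C4 stands at 77% of its change in bond order. In the same terms, the two forming and breaking bonds have made 53% of their change in bond order on average. As to the position of the saddle point along the reaction, the blind forecast that the transition state would be late does not hold: the transition state is central.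

The charges on the migrating carbon and on its two partners can be followed as well. C7 carries a charge of 0.38 e on C7 at the reactant end of the path and a charge of 0.49 e on C7 at the transition state. For C4 the values are a charge of -0.09 e on C4 at the reactant end of the path and a charge of -0.22 e on C4 at the transition state. N2 bears a charge of -0.22 e on N2 at the reactant end of the path and a charge of -0.32 e on N2 at the transition state.

What remains is the energy. For all that concerns it, the level is ωB97M-V/def2-TZVP//B3LYP-D3(BJ)/def2-SVP in the gas phase and the energies are given in electronic energy, unless something else is named; a barrier is counted from the minimum at the reactant end of the path. The two minima are separated by a 37.6 kcal/mol reaction energy in electronic energy between the minima at the two ends of the path at ωB97M-V/def2-TZVP//B3LYP-D3(BJ)/def2-SVP in the gas phase. The climb to the four-membered saddle point is a barrier in electronic energy above the minimum at the reactant end of the path at ωB97M-V/def2-TZVP//B3LYP-D3(BJ)/def2-SVP in the gas phase that comes to 80.2 kcal/mol. Against this value, the blind forecast of 52.0 kcal/mol for the barrier in electronic energy above the minimum at the reactant end of the path at ωB97M-V/def2-TZVP//B3LYP-D3(BJ)/def2-SVP in the gas phase was 28.2 kcal/mol too low.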